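Bonds to make and break in `CC(=O)O/[CH:9]=[CH:2]/[CH:6]=[CH:11]\[CH:1]=[CH:8]/[CH:5]=[CH2:4]>>CC(=O)O[C@@H:9]1[CH2:4]\[CH:5]=[CH:8]/[CH:1]=[CH:11]\[CH:6]=[CH:2]/1`: C4-C9 forms, and that is the one new sigma bond; no bond is drawn as broken outright. The rest is a reshuffling along the chain. C4 is the methylene end, and C9 is the other end, which carries the ester group through oxygen. Between them stand C5, C8, C1, C11, C6 and C2. Each of C4-C5, C8-C1, C11-C6 and C2-C9 drops to a single bond. Each of C5-C8, C1-C11 and C6-C2 rises to a double bond. The drawn product is an eight-membered ring, with C9 now a saturated carbon holding the ester group and C4 a methylene of the ring.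

The step drawn here, read from left to right, is an 8 pi electrocyclic ring closure of an octatetraene. The barrier is counted from the lowest conformer of the tetraene; the reactant end of the computed path is a coiled form of the chain that lies above that conformer, so a height counted from that end is smaller and is not the barrier of the reaction.

Geometry comes before any height: the saddle point and the minima on both sides were optimised at B3LYP-D3(BJ)/def2-SVP in the gas phase, and every other level here is a single point on those geometries. Questions for later me: how high is the barrier to closing C4-C9? How far does that number differ from level to level, when the basis set changes and when the functional changes? And what is the reaction energy at each of these levels?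

Energies are given in electronic energy at B3LYP-D3(BJ)/def2-SVP in the gas phase and a barrier is counted from the reactant at its lowest located minimum, unless something else is named.

Shifts before barriers, one functional at a time. From B3LYP-D3(BJ)/def2-SVP to B3LYP/6-31G(d)//B3LYP-D3(BJ)/def2-SVP the barrier, counted from the reactant at its lowest located minimum, rises by 5.1 kcal/mol; both barriers are in electronic energy in the gas phase. On the same basis set, from B3LYP-D3(BJ)/def2-SVP to B3LYP-D3(BJ)/6-31G(d)//B3LYP-D3(BJ)/def2-SVP the barrier, counted from the reactant at its lowest located minimum, moves by 0.5 kcal/mol: the two values count as about the same; both barriers are in electronic energy in the gas phase. Changing the functional, from B3LYP-D3(BJ)/def2-SVP to PBE0-D3(BJ)/def2-SVP//B3LYP-D3(BJ)/def2-SVP the barrier, counted from the reactant at its lowest located minimum, moves by 0.6 kcal/mol: the two values count as about the same; both barriers are in electronic energy in the gas phase. With that functional on another basis set, from B3LYP-D3(BJ)/def2-SVP to PBE0-D3(BJ)/def2-TZVP//B3LYP-D3(BJ)/def2-SVP the barrier, counted from the reactant at its lowest located minimum, moves by 0.7 kcal/mol: the two values count as about the same; both barriers are in electronic energy in the gas phase. For the third functional, from B3LYP-D3(BJ)/def2-SVP to ωB97X-D/def2-TZVP//B3LYP-D3(BJ)/def2-SVP the barrier, counted from the reactant at its lowest located minimum, rises by 3.7 kcal/mol; both barriers are in electronic energy in the gas phase.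

Now the heights themselves, for closing the ring: the barrier in electronic energy above the reactant at its lowest located minimum in the gas phase, always with the saddle point and the minima on both sides as optimised at B3LYP-D3(BJ)/def2-SVP, comes to 11.7 kcal/mol at B3LYP-D3(BJ)/def2-SVP, 16.8 kcal/mol at B3LYP/6-31G(d), 11.2 kcal/mol at B3LYP-D3(BJ)/6-31G(d), 11.1 kcal/mol at PBE0-D3(BJ)/def2-SVP, 12.4 kcal/mol at PBE0-D3(BJ)/def2-TZVP and 15.4 kcal/mol at ωB97X-D/def2-TZVP.

The other end of the step gets its own paragraph. Closing the ring comes with a reaction energy of -10.2 kcal/mol in electronic energy between the reactant and the product, each at its lowest located minimum at B3LYP-D3(BJ)/def2-SVP in the gas phase. Single points give a reaction energy of -6.6 kcal/mol in electronic energy between the reactant and the product, each at its lowest located minimum at B3LYP/6-31G(d)//B3LYP-D3(BJ)/def2-SVP in the gas phase. Beside it stands a reaction energy of -11.1 kcal/mol in electronic energy between the reactant and the product, each at its lowest located minimum at B3LYP-D3(BJ)/6-31G(d)//B3LYP-D3(BJ)/def2-SVP in the gas phase. The turn to the other functional brings a reaction energy of -15.0 kcal/mol in electronic energy between the reactant and the product, each at its lowest located minimum at PBE0-D3(BJ)/def2-SVP//B3LYP-D3(BJ)/def2-SVP in the gas phase. With that functional's other basis set comes a reaction energy of -12.7 kcal/mol in electronic energy between the reactant and the product, each at its lowest located minimum at PBE0-D3(BJ)/def2-TZVP//B3LYP-D3(BJ)/def2-SVP in the gas phase. The third functional closes the series with a reaction energy of -13.4 kcal/mol in electronic energy between the reactant and the product, each at its lowest located minimum at ωB97X-D/def2-TZVP//B3LYP-D3(BJ)/def2-SVP in the gas phase.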